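`C/[CH:5]=[CH:8]/[CH2:2][O:3]/[CH:4]=[CH:9]/c1cccc(F)c1`

A methyl group sits on C5 and a fluorophenyl ring sits on C9, so the two carbons that are to be joined each carry a substituent. C5 is doubly bonded to C8, and C8 is joined to the methylene carbon C2. C2 is bonded to the ether oxygen O3, and O3 is bonded to C4, which is doubly bonded to C9. The step as drawn is `C/[CH:5]=[CH:8]/[CH2:2][O:3]/[CH:4]=[CH:9]/c1cccc(F)c1>>C[C@@H:5]([CH:8]=[CH2:2])[C@H:9](c1cccc(F)c1)[CH:4]=[O:3]`. As drawn, from left to right, this step is a Claisen-type [3,3]-sigmatropic rearrangement of an allyl vinyl or allyl aryl ether, sulfide or amine. C9-C5 forms and O3-C2 breaks. C4-O3 rises to a double bond and C2-C8 rises to a double bond, while C9-C4 drops to a single bond and C8-C5 drops to a single bond. In the drawn product, C4 is an aldehyde carbon, and C5 and C9 are neighbouring stereocentres.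

From the structures one would expect a single cyclic transition state, and one would expect the path to pass through it in one stage with no hidden intermediate. The forecaster reasoned that the aryl group on C9 and the lone pairs on O3 should favour a dissociative passage, so O3-C2 should change earlier than C9-C5. The forecaster expected the transition state to lie roughly midway along the path, since the step should be moderately exothermic and its geometry should reorganize substantially. The forecaster thought that a boat arrangement should lie above the chair of the same system, and it reasoned that the substituents on C5 and C9 should eclipse more closely in the boat.

For the path as computed, here the level is B3LYP-D3(BJ)/def2-SVP in the gas phase, energies are told in electronic energy and a barrier is measured from the minimum at the reactant end of the path, save where something else is named. This step's numbers are for its boat transition state. The bond orders are of Wiberg's kind, in the IAO basis and the charges are IAO charges. The two bonds to look at are C9-C5 and O3-C2. 2% into the stretch of the path in which the bonds change, the electronic energy at B3LYP-D3(BJ)/def2-SVP in the gas phase stands at 14.5 kcal/mol above the minimum at the reactant end of the path; C9-C5 is 2.76 Å long (bond order 0.02), O3-C2 is 1.52 Å long (0.84).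

Where does the transition state lie? The transition state is reached at 40% of the stretch of the path in which the bonds change. The blind forecast that the transition state would be central holds: early or late is judged here by the bond orders: on average the two forming and breaking bonds have come 46% of their way at the transition state (early under 40%, late over 60%), which makes it central; the place on the way, in per cent of the stretch, is a second measure.

Do C9-C5 and O3-C2 change together or one after the other? The blind forecast that O3-C2 would change before C9-C5 along the path holds: along the path O3-C2 changes before C9-C5. O3-C2 has made half of its change by 29% of the stretch of the path in which the bonds change, and C9-C5 has made half of its change by 62% of that stretch.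

How high does the path reach? One figure is a 33.7 kcal/mol barrier at ωB97M-V/def2-TZVP//B3LYP-D3(BJ)/def2-SVP in the gas phase, in electronic energy, above the minimum at the reactant end of the path. Beside it stands a 26.8 kcal/mol barrier at B3LYP-D3(BJ)/def2-SVP in the gas phase, in electronic energy, above the minimum at the reactant end of the path. The blind forecast of 30.0 kcal/mol for the barrier in electronic energy above the minimum at the reactant end of the path at B3LYP-D3(BJ)/def2-SVP in the gas phase was 3.2 kcal/mol too high. On the form of the path, the blind forecast that the path would run in one stage holds: the path runs in one stage.

The same two bonds, C9-C5 and O3-C2, are the ones to read at the next point. 77% into the stretch of the path in which the bonds change, the electronic energy at B3LYP-D3(BJ)/def2-SVP in the gas phase stands at 17.5 kcal/mol above the minimum at the reactant end of the path; C9-C5 is 2.04 Å long (bond order 0.65), O3-C2 is 2.48 Å long (0.05). The point at 77% of that stretch is not the path's end: its energy stands 27.1 kcal/mol above the minimum at the product end of the path. The calculation gives a reaction energy of -9.6 kcal/mol at B3LYP-D3(BJ)/def2-SVP in the gas phase, in electronic energy, between the minima at the two ends of the path.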